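`C[NH:3][C:7](=[O:5])[C:2](=O)C(=O)O`

On the reacting carbon C7 stand the carbonyl oxygen O5 and the nitrogen N3, which carries a methyl group and one hydrogen; next to C7 lies C2, a ketone carbon that bears its own oxygen and a carboxylic acid group. The step as drawn is `C[NH:3][C:7](=[O:5])[C:2](=O)C(=O)O>>[O+:5]#[C-:7].C[NH:3][C:2](=O)C(=O)O`. In this step, as in every member of its class, a carbon-nitrogen bond forms, a carbon-carbon bond breaks, a carbon-nitrogen bond breaks and a carbon-oxygen double bond becomes a triple bond; the members are steps that start from one molecule, all from a public data set and recomputed here. The class takes in which changing bonds share an atom and leaves out all else in a structure; in size the members go up to 10 non-hydrogen atoms.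

What enters and what leaves? One molecule enters, `CNC(=O)C(=O)C(=O)O`, a chain of three carbonyl carbons with the amide at one end and the acid at the other. Two molecules leave: carbon monoxide, `[C-]#[O+]`, and `CNC(=O)C(=O)O`, a chain of two carbonyl carbons with the same two ends.

Which bonds change between the labelled atoms? C2-C7 breaks and N3-C7 breaks, and C7 keeps O5 as its one partner. N3-C2 forms. C7-O5 rises to a triple bond.

What is new in the products? C2 now bears N3 and has become an amide carbon. C7 and O5 now carry formal charges, minus on C7 and plus on O5.

Which atoms make up the ring at the saddle point? N3, C2 and C7 form a ring of three atoms, and O5 lies outside it.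

Both barriers count from the minimum at the reactant end of the path, at B3LYP-D3(BJ)/def2-SVP in the gas phase, with geometries and harmonic frequencies of that level; in this class one molecule passes through the saddle point. No vibration is ever at rest; what all of them keep at absolute zero is the zero-point energy, and its change enters the barrier. This step's barrier goes from 57.8 kcal/mol in electronic energy to 55.4 kcal/mol with zero-point energy: by -2.4 kcal/mol. In the 61 steps counted for this class the median correction is -3.0 kcal/mol, four in five from -3.6 kcal/mol to -2.3 kcal/mol; this step's correction lies inside that range. An estimate for a further step of the class: its electronic barrier with 3.0 kcal/mol taken off, give or take 0.7 kcal/mol; at least four counted steps in five bear that out. Here: 57.8 kcal/mol less 3.0 kcal/mol leaves 54.8 kcal/mol, against 55.4 kcal/mol computed: 0.6 kcal/mol apart, inside the margin.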